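What could the forecaster see, and what not? The forecaster reasoned from the structures, the bonds that change, the level and the medium, and it reasoned with no number of the calculation in sight.

The reaction as drawn is `C[N:5](C)Cc1cccc(Cl)c1.[CH3:7][Br:3]>>C[N+:5](C)(Cc1cccc(Cl)c1)[CH3:7].[Br-:3]`. As drawn, from left to right, this step is a Menshutkin reaction (an amine with an alkyl halide). Partner A is `C[N:5](C)Cc1cccc(Cl)c1`, which bears N5, and partner B is `[CH3:7][Br:3]`, which bears Br3 and C7.

What can anyone read off these drawings? N5 is an amine nitrogen bonded to two methyl groups and to a benzylic methylene, and the ring on that methylene carries a chlorine in the meta position. C7 is a methyl carbon with three hydrogens, bonded to Br3. On the right-hand side N5-C7 is a new bond and C7-Br3 is lost, N5 has a formal positive charge, and Br3 stands alone as bromide. One bond forms and one breaks. The drawings leave the rest open: how high the climb is, how long the two bonds are at the saddle point, and how far each has changed there.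

The forecaster pictured N5 attacking C7 from the back, with C7-Br3 stretching as N5-C7 forms. The forecaster reasoned that a methyl carbon should be an undemanding electrophile. It expected the meta chlorine to act on N5 through induction and to leave the character of the step unchanged. The forecaster argued that a polar continuum should pull the barrier down relative to the gas phase, and that gathering the two partners into one tight structure should cost entropy. The forecaster guessed a barrier counted from the complex of the two partners, and it guessed a length for each of the two bonds. The forecaster thought that C7-Br3 should be stretched well past its normal value, and that N5-C7 should already be advanced. The forecaster reasoned that ionic products should draw the transition state toward the product side, yet it concluded that the transition state should be central.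

Where can such thoughts be put to a number? Begin with the frontier orbitals that an attack of N5 on C7 would bring together. Partner A has the HOMO of partner A at -6.0 eV at B3LYP-D3(BJ)/ma-def2-SVP (with p functions on hydrogen), and partner B has the LUMO of partner B at -0.6 eV at B3LYP-D3(BJ)/ma-def2-SVP (with p functions on hydrogen). The reverse pairing needs the occupied orbital of partner B and the empty orbital of partner A. The gap from the HOMO of partner B to the LUMO of partner A at B3LYP-D3(BJ)/ma-def2-SVP (with p functions on hydrogen), 7.0 eV, is larger than the gap from the HOMO of partner A to the LUMO of partner B at B3LYP-D3(BJ)/ma-def2-SVP (with p functions on hydrogen), 5.4 eV.

How many barriers stand on the way? The path has a single stage. Its height is the next thing to ask for, and a height says nothing without its convention. What follows is free energy (harmonic, 1 atm) at ωB97M-V/def2-TZVP on geometries from B3LYP-D3(BJ)/ma-def2-SVP (with p functions on hydrogen) in a conductor-like polarizable continuum model of acetonitrile wherever nothing else is named, with each barrier counted from the complex of the two partners; the geometries were optimised in that medium too. Does the choice of functional move the answer? On the geometries optimised at B3LYP-D3(BJ)/ma-def2-SVP (with p functions on hydrogen), the saddle point's and those of the minima on both sides, the barrier in free energy (harmonic, 1 atm) above the complex of the two partners in a conductor-like polarizable continuum model of acetonitrile comes to 10.7 kcal/mol at B3LYP-D3(BJ)/ma-def2-SVP (with p functions on hydrogen), 11.3 kcal/mol at B3LYP-D3(BJ)/def2-TZVP, 14.7 kcal/mol at M06-2X/def2-TZVP, 13.6 kcal/mol at PBE0-D3(BJ)/def2-TZVP and 15.5 kcal/mol at ωB97M-V/def2-TZVP. The blind forecast of 23.0 kcal/mol for the barrier in free energy (harmonic, 1 atm) above the complex of the two partners at ωB97M-V/def2-TZVP//B3LYP-D3(BJ)/ma-def2-SVP (with p functions on hydrogen) in a conductor-like polarizable continuum model of acetonitrile lies 7.5 kcal/mol over the calculated value.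

And what lies beyond the saddle point? The far end of the path brings a reaction energy of -21.1 kcal/mol in free energy (harmonic, 1 atm) between the minima at the two ends of the path at ωB97M-V/def2-TZVP//B3LYP-D3(BJ)/ma-def2-SVP (with p functions on hydrogen) in a conductor-like polarizable continuum model of acetonitrile.

Now the geometry, and a plain question about it: is the line of attack straight? The optimised structure has an angle N5-C7-Br3 of 180° at the transition state. A length at the saddle point means little without its reference at an end of the path. The bond to bromine opens the path with C7-Br3 measuring 1.98 Å at the reactant end of the path, and the saddle point has C7-Br3 measuring 2.33 Å at the transition state. The forecast of 2.45 Å for C7-Br3 is 0.12 Å longer than the calculated value and counts as a hit. The new bond has its reference at the other end, with N5-C7 measuring 1.50 Å at the product end of the path, and the saddle point has N5-C7 measuring 2.23 Å at the transition state. The forecast of 2.05 Å for N5-C7 is 0.18 Å shorter than the calculated value.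

Lengths leave one question open: how far has the bonding itself changed at the saddle point? Answering that takes a definition. The charges are IAO charges and the bond orders are of Wiberg's kind, in the IAO basis, at B3LYP-D3(BJ)/ma-def2-SVP (with p functions on hydrogen). The saddle point carries N5-C7 with a bond order of 0.29 at the transition state and C7-Br3 with a bond order of 0.61. N5-C7 has made 30% of its change in bond order, and C7-Br3 has made 38% of its change in bond order. On average the two forming and breaking bonds stand at 34% of their change in bond order. The blind forecast that the transition state would be central does not hold: the transition state is early.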